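`CC(C)[C:9]([C:2](C)=[O:7])=[C:3]=[O:6].C[C:8]#[C:5]C`

At the heart of the first reactant stands C9, which carries an isopropyl group and links two carbonyl-bearing carbons. One of them is the ketene carbon C3, in the cumulated unit of C9, C3 and O6; the other is the acetyl carbon C2, which bears a methyl group and is doubly bonded to O7. The second reactant is a symmetric alkyne whose carbons C8 and C5 each carry one methyl group. The reaction as drawn is `CC(C)[C:9]([C:2](C)=[O:7])=[C:3]=[O:6].C[C:8]#[C:5]C>>CC(C)[c:9]1[c:2](C)[o:7][c:8](C)[c:5](C)[c:3]1=[O:6]`. As drawn, from left to right, this step is a [4+2] cycloaddition of an alpha-oxoketene with an alkyne to a 4H-pyran-4-one. Two new bonds join the partners: O7-C8 forms between the acetyl oxygen and one alkyne carbon, and C3-C5 forms between the ketene carbon and the other alkyne carbon. The product as drawn holds a six-membered ring with one oxygen in it, and C3 is the carbonyl carbon of that ring.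

How high is the barrier to this step, and how far does that number differ from level to level? How far does the reaction energy differ? The saddle point and the minima on both sides were optimised at B3LYP-D3(BJ)/def2-SVP, and every other level named here is a single point on those geometries. The level is B3LYP-D3(BJ)/def2-SVP in the gas phase and the energies are given in electronic energy, unless something else is named; a barrier is counted from the complex of the two partners.

The tour leaves the geometry's own level by taking away the dispersion term, once on each of two basis sets. With the first of these, in electronic energy in the gas phase, the change from B3LYP-D3(BJ)/def2-SVP to B3LYP/6-31G(d)//B3LYP-D3(BJ)/def2-SVP moves the barrier, counted from the complex of the two partners, by 0.4 kcal/mol, which counts as about the same. With the second, in electronic energy in the gas phase, the change from B3LYP-D3(BJ)/def2-SVP to B3LYP/def2-SVP//B3LYP-D3(BJ)/def2-SVP moves the barrier, counted from the complex of the two partners, by 0.9 kcal/mol, which counts as about the same. A third level keeps the dispersion term and changes the basis set. For this one, in electronic energy in the gas phase, the change from B3LYP-D3(BJ)/def2-SVP to B3LYP-D3(BJ)/6-31G(d)//B3LYP-D3(BJ)/def2-SVP lowers the barrier, counted from the complex of the two partners, by 1.3 kcal/mol. Two levels remain, each with a functional of its own. The first of them stays on the basis set of the level just named: in electronic energy in the gas phase, the change from B3LYP-D3(BJ)/def2-SVP to M06-2X/6-31G(d)//B3LYP-D3(BJ)/def2-SVP raises the barrier, counted from the complex of the two partners, by 4.0 kcal/mol. The other changes functional and basis set at once: in electronic energy in the gas phase, the change from B3LYP-D3(BJ)/def2-SVP to ωB97X-D/def2-TZVP//B3LYP-D3(BJ)/def2-SVP raises the barrier, counted from the complex of the two partners, by 7.5 kcal/mol.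

Now the barriers themselves, in the same sequence of levels. With the saddle point and the minima on both sides kept as optimised at B3LYP-D3(BJ)/def2-SVP, the barrier in electronic energy above the complex of the two partners in the gas phase comes to 21.4 kcal/mol at B3LYP-D3(BJ)/def2-SVP, 21.0 kcal/mol at B3LYP/6-31G(d), 22.3 kcal/mol at B3LYP/def2-SVP, 20.1 kcal/mol at B3LYP-D3(BJ)/6-31G(d), 25.4 kcal/mol at M06-2X/6-31G(d) and 28.9 kcal/mol at ωB97X-D/def2-TZVP.

The second open question concerns the two ends of the path, taken on the same structures. The geometry's own level gives a reaction energy of -56.8 kcal/mol in electronic energy between the minima at the two ends of the path at B3LYP-D3(BJ)/def2-SVP in the gas phase. The two levels that were taken up next show a reaction energy of -55.9 kcal/mol in electronic energy between the minima at the two ends of the path at B3LYP/6-31G(d)//B3LYP-D3(BJ)/def2-SVP in the gas phase and a reaction energy of -55.7 kcal/mol in electronic energy between the minima at the two ends of the path at B3LYP/def2-SVP//B3LYP-D3(BJ)/def2-SVP in the gas phase. The third single point gives a reaction energy of -57.0 kcal/mol in electronic energy between the minima at the two ends of the path at B3LYP-D3(BJ)/6-31G(d)//B3LYP-D3(BJ)/def2-SVP in the gas phase. The two remaining functionals give a reaction energy of -58.2 kcal/mol in electronic energy between the minima at the two ends of the path at M06-2X/6-31G(d)//B3LYP-D3(BJ)/def2-SVP in the gas phase and a reaction energy of -51.3 kcal/mol in electronic energy between the minima at the two ends of the path at ωB97X-D/def2-TZVP//B3LYP-D3(BJ)/def2-SVP in the gas phase.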